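`O=[c:2]1[o:9][c:7](-c2ccc(Cl)cc2)[n:1][s:6]1>>O=[C:2]=[O:9].Clc1ccc([C:7]#[N+:1][S-:6])cc1`

`O=[c:2]1[o:9][c:7](C(F)F)[n:1][s:6]1>>O=[C:2]=[O:9].FC(F)[C:7]#[N+:1][S-:6]`

As drawn, from left to right, either reaction is a loss of carbon dioxide from a 1,3,4-oxathiazol-2-one to a nitrile sulfide.

One thing separates the two starting materials: the group on C7, which is a 4-chlorophenyl ring in the 4-chlorophenyl member and a difluoromethyl group in the difluoromethyl member. Each group is bonded to the ring through one of its carbons. Each starting material is a ring of five atoms, made up of one sulfur, one nitrogen, one oxygen and two carbons, with a second oxygen outside the ring as a carbonyl. C2 carries the carbonyl oxygen and is bonded to O9 and S6. C7 is bonded to O9 and N1, and the bond between N1 and S6 closes the ring. In both reactions C7-O9 breaks and S6-C2 breaks, and the ring comes apart into two molecules. C2-O9 rises to a double bond, so C2, O9 and the carbonyl oxygen leave as carbon dioxide. The other product keeps C7, N1 and S6 as an open chain: a triple bond joins C7 and N1, N1 has a positive formal charge and S6 a negative one. The changed group sits directly on C7, an atom that loses a bond, and it stays there in the nitrile sulfide.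

The numbers compared are electronic energies in the gas phase; either member's barrier starts from the reactant at its lowest located minimum; at 1.0 kcal/mol or less a gap counts as too close to call; no structure is optimised anew for either level: the geometries are those of B3LYP-D3(BJ)/def2-SVP. The 4-chlorophenyl member comes to a barrier of 34.2 kcal/mol at B3LYP-D3(BJ)/def2-SVP, the difluoromethyl member to one of 39.0 kcal/mol: the two lie 4.8 kcal/mol apart, and the 4-chlorophenyl member has the lower barrier. At ωB97M-V/def2-TZVP the barrier is 42.0 kcal/mol for the 4-chlorophenyl member and 47.8 kcal/mol for the difluoromethyl member, a gap of 5.8 kcal/mol with the 4-chlorophenyl member as the lower. Between B3LYP-D3(BJ)/def2-SVP and ωB97M-V/def2-TZVP the two barriers move by +7.8 kcal/mol (the 4-chlorophenyl member) and +8.8 kcal/mol (the difluoromethyl member); taken as the difluoromethyl member's barrier less the 4-chlorophenyl member's, the gap is +4.8 kcal/mol at B3LYP-D3(BJ)/def2-SVP and +5.8 kcal/mol at ωB97M-V/def2-TZVP, a move of 1.0 kcal/mol. Taking the counted pairs of the class together, 189 pairs of 157 reactions, a gap moves by 0.4 kcal/mol in the median where a barrier moves by 7.5 kcal/mol (sizes alone), and by 1.0 kcal/mol or less in eight pairs of ten; the order that is called at B3LYP-D3(BJ)/def2-SVP, in 73 pairs, stands at ωB97M-V/def2-TZVP in 71, is turned round in none and is too close to call in 2; this pair is among those counted. As for a further pair of this class, the gap at B3LYP-D3(BJ)/def2-SVP carries over to ωB97M-V/def2-TZVP as it is, within 1.0 kcal/mol in eight cases of ten; the barriers themselves move at least twice as far: 7.5 kcal/mol in the median against 0.4 kcal/mol; none of these numbers says how accurate either level is. With 1.0 kcal/mol, the move of this pair's gap lies within the 1.0 kcal/mol that eight of ten keep; and the order stands: the lower barrier is the 4-chlorophenyl member's at B3LYP-D3(BJ)/def2-SVP and at ωB97M-V/def2-TZVP.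

How often such an estimate holds was counted on some computed cases of the class; for further cases it may hold less often.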